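Notes to self on this hydrogen-transfer step, so I can rebuild it later from the structures. The first molecule, `[H]/[N:5]=[CH:6]\O`, has C6 carrying a hydroxyl group and one hydrogen, and C6 is double-bonded to N5, which carries one hydrogen of its own. The second molecule, `C=C(C)[CH2:2][OH:4]`, has C2 carrying two hydrogens, one of them H2, and the oxygen O4, which holds H4. The other neighbour of C2 is a carbon bearing a methyl group and a methylene end. Both H2 and H4 leave the second molecule. The new bonds are C6-H2 and N5-H4, while C2-H2 and H4-O4 break. C6-N5 drops to a single bond and C2-O4 rises to a double bond, which gives `NCO` and `C=C(C)C=O`. At the saddle point the reacting atoms form a ring of six atoms.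

The saddle point and the minima on both sides were optimised at B3LYP-D3(BJ)/def2-SVP. Every other level here is a single point on those geometries. How high is the barrier for this step? What does each level give for it, and for the reaction energy? Which way does each shift go, and by how much?

Barriers are counted from the separated molecules; unless something else is named they are given in electronic energy, in the gas phase, at B3LYP-D3(BJ)/def2-SVP. For the geometry's own level, the calculation gives a 21.4 kcal/mol barrier in electronic energy above the separated molecules at B3LYP-D3(BJ)/def2-SVP in the gas phase. The step comes with a -4.5 kcal/mol reaction energy in electronic energy between the separate, relaxed molecules of the two sides at B3LYP-D3(BJ)/def2-SVP in the gas phase.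

Now the single points, one name at a time, starting with B3LYP/def2-SVP. This one yields a 27.5 kcal/mol barrier in electronic energy above the separated molecules at B3LYP/def2-SVP//B3LYP-D3(BJ)/def2-SVP in the gas phase. For the two sides of the reaction, the entry is a -4.8 kcal/mol reaction energy in electronic energy between the separate, relaxed molecules of the two sides at B3LYP/def2-SVP//B3LYP-D3(BJ)/def2-SVP in the gas phase. Set against the starting number, going from B3LYP-D3(BJ)/def2-SVP to B3LYP/def2-SVP//B3LYP-D3(BJ)/def2-SVP, in electronic energy in the gas phase, raises the barrier, counted from the separated molecules, by 6.2 kcal/mol.

Then comes M06-2X/def2-TZVP. The saddle point here has a 31.9 kcal/mol barrier in electronic energy above the separated molecules at M06-2X/def2-TZVP//B3LYP-D3(BJ)/def2-SVP in the gas phase. The same pair of sides comes out with a -2.5 kcal/mol reaction energy in electronic energy between the separate, relaxed molecules of the two sides at M06-2X/def2-TZVP//B3LYP-D3(BJ)/def2-SVP in the gas phase. As for the shift, going from B3LYP-D3(BJ)/def2-SVP to M06-2X/def2-TZVP//B3LYP-D3(BJ)/def2-SVP, in electronic energy in the gas phase, raises the barrier, counted from the separated molecules, by 10.6 kcal/mol.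

One single point remains. On the same structures the calculation has a 32.5 kcal/mol barrier in electronic energy above the separated molecules at ωB97M-V/def2-TZVP//B3LYP-D3(BJ)/def2-SVP in the gas phase. The reaction itself stands at a -3.4 kcal/mol reaction energy in electronic energy between the separate, relaxed molecules of the two sides at ωB97M-V/def2-TZVP//B3LYP-D3(BJ)/def2-SVP in the gas phase. Last shift to note down: going from B3LYP-D3(BJ)/def2-SVP to ωB97M-V/def2-TZVP//B3LYP-D3(BJ)/def2-SVP, in electronic energy in the gas phase, raises the barrier, counted from the separated molecules, by 11.1 kcal/mol.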